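Let us look at the two ends of the chain in `O=[C:1]=[CH:8]/[CH:6]=[CH:5]\[CH:2]=[CH:3]/c1ccco1>>O=[C:1]1[CH:8]=[CH:6][CH:5]=[CH:2][C@H:3]1c1ccco1`. At one end we have C1, the central carbon of the ketene, double-bonded to the oxygen and to C8. At the other end we have C3, which carries the furan ring and one hydrogen.

The step drawn here, read from left to right, is a six-electron ring closure of a dienylketene to a cyclohexa-2,4-dienone.

The ring of the product has six atoms. We read C1-C3 as the new bond. Along the chain, C8-C6 and C5-C2 each rise to a double bond, while C1-C8, C6-C5 and C2-C3 each drop to a single bond.

That leaves us with questions for the board. How far apart are C1 and C3 at the transition state? How far has the new bond come there, and where do the chain bonds stand? What charges do the two ends carry?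

Before we read any of that, a word on terms: by bond order is meant the Wiberg bond order in the IAO basis, by charge the IAO charge, at B3LYP-D3(BJ)/def2-SVP.

For the new bond, the calculation places C1-C3 at 2.20 Å at the transition state, and we set that beside C1-C3 at 1.55 Å at the product end of the path. In bond order, the optimised structure has C1-C3 with a bond order of 0.30 at the transition state, and C1-C3 has made 32% of its change in bond order. The pair bound for double bonds shows C8-C6 with a bond order of 1.34 and C5-C2 with a bond order of 1.36. The three bound for single bonds show C1-C8 with a bond order of 1.41, C6-C5 with a bond order of 1.47 and C2-C3 with a bond order of 1.41.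

Now the two ends. The ketene carbon has 0.45 e on C1 at the reactant end of the path, beside 0.40 e on C1 at the transition state. The carbon with the furan ring has -0.16 e on C3 at the reactant end of the path, beside -0.21 e on C3 at the transition state.

So where on the path are we? This is an early transition state, and the path runs in one stage.

How high is the climb? Let us fix the convention: barriers are counted from the minimum at the reactant end of the path; unless something else is named they are given in electronic energy, in the gas phase, at PBE0-D3(BJ)/def2-TZVP//B3LYP-D3(BJ)/def2-SVP. The calculation gives an 11.9 kcal/mol barrier in electronic energy above the minimum at the reactant end of the path at PBE0-D3(BJ)/def2-TZVP//B3LYP-D3(BJ)/def2-SVP in the gas phase.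

And where does the step end? For the closure as a whole, we have a reaction energy in electronic energy between the minima at the two ends of the path at PBE0-D3(BJ)/def2-TZVP//B3LYP-D3(BJ)/def2-SVP in the gas phase that comes to -23.7 kcal/mol.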